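In `[CH:4]#[N+:6][CH2-:5]`, the terminal carbon C4 carries one hydrogen and is drawn with a triple bond to the positively charged nitrogen N6, while the methylene carbon C5, bonded to the other side of N6, bears the formal negative charge. In `Fc1c(F)c(F)c([C:9]#[CH:2])c(F)c1F`, the internal alkyne carbon C9 carries the pentafluorophenyl group and the terminal carbon C2 carries one hydrogen. The reaction as drawn is `[CH:4]#[N+:6][CH2-:5].Fc1c(F)c(F)c([C:9]#[CH:2])c(F)c1F>>Fc1c(F)c(F)c([C:9]2=[CH:2][CH2:5][N:6]=[CH:4]2)c(F)c1F`. As drawn, from left to right, this step is a 1,3-dipolar cycloaddition of a nitrile ylide to an alkyne. Two bonds form, C4-C9 and C5-C2. C9-C2 is drawn triple in the alkyne and double in the product, and C4-N6 likewise goes from triple to double. The product carries a five-membered ring containing one nitrogen atom, and the pentafluorophenyl group stays attached to that ring.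

How high is the barrier to this step? What happens to that figure when the kind of energy changes, and what happens when the level of theory changes? Where does the path end?

Energies are given in electronic energy at ωB97M-V/def2-TZVP//B3LYP-D3(BJ)/def2-SVP in the gas phase, unless something else is named, and a barrier is counted from the separated molecules. For the saddle point of this step, the calculation finds a barrier of 6.7 kcal/mol in electronic energy above the separated molecules at ωB97M-V/def2-TZVP//B3LYP-D3(BJ)/def2-SVP in the gas phase.

The first change of kind includes the zero-point energy, and this saddle point then has a barrier of 7.6 kcal/mol in electronic energy with zero-point energy above the separated molecules at ωB97M-V/def2-TZVP//B3LYP-D3(BJ)/def2-SVP in the gas phase. Going from electronic energy to electronic energy with zero-point energy at B3LYP-D3(BJ)/def2-SVP in the gas phase moves the barrier, counted from the separated molecules, by 0.9 kcal/mol, which counts as about the same. The next kind is enthalpy, which gives a barrier of 7.2 kcal/mol in enthalpy above the separated molecules at ωB97M-V/def2-TZVP//B3LYP-D3(BJ)/def2-SVP in the gas phase. Going from electronic energy to enthalpy at B3LYP-D3(BJ)/def2-SVP in the gas phase moves the barrier, counted from the separated molecules, by 0.5 kcal/mol, which counts as about the same.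

The free energy of activation is the free energy of the saddle point minus that of the separated molecules in their chosen standard state. Computed with harmonic modes, it appears as a barrier of 18.7 kcal/mol in free energy (harmonic, 1 atm) above the separated molecules at ωB97M-V/def2-TZVP//B3LYP-D3(BJ)/def2-SVP in the gas phase. Going from electronic energy to free energy (harmonic, 1 atm) at B3LYP-D3(BJ)/def2-SVP in the gas phase raises the barrier, counted from the separated molecules, by 12.0 kcal/mol. The treatment of the low modes is the next choice, and the Grimme treatment gives a barrier of 19.5 kcal/mol in free energy (low modes after Grimme, 1 atm) above the separated molecules at ωB97M-V/def2-TZVP//B3LYP-D3(BJ)/def2-SVP in the gas phase. Going from electronic energy to free energy (low modes after Grimme, 1 atm) at B3LYP-D3(BJ)/def2-SVP in the gas phase raises the barrier, counted from the separated molecules, by 12.8 kcal/mol.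

The standard state remains. With harmonic modes, the calculation arrives at a barrier of 16.8 kcal/mol in free energy (harmonic, 1 M) above the separated molecules at ωB97M-V/def2-TZVP//B3LYP-D3(BJ)/def2-SVP in the gas phase. Going from electronic energy to free energy (harmonic, 1 M) at B3LYP-D3(BJ)/def2-SVP in the gas phase raises the barrier, counted from the separated molecules, by 10.1 kcal/mol. With the Grimme treatment, the figure is a barrier of 17.6 kcal/mol in free energy (low modes after Grimme, 1 M) above the separated molecules at ωB97M-V/def2-TZVP//B3LYP-D3(BJ)/def2-SVP in the gas phase. Going from electronic energy to free energy (low modes after Grimme, 1 M) at B3LYP-D3(BJ)/def2-SVP in the gas phase raises the barrier, counted from the separated molecules, by 10.9 kcal/mol.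

The level of theory is the remaining variable, and the geometries stay untouched throughout. With the saddle point and the minima on both sides kept as optimised at B3LYP-D3(BJ)/def2-SVP, the barrier in electronic energy above the separated molecules in the gas phase comes to 4.2 kcal/mol at B3LYP-D3(BJ)/def2-SVP, 5.5 kcal/mol at M06-2X/6-311+G(d,p), 7.0 kcal/mol at M06-2X/def2-TZVP, 6.9 kcal/mol at ωB97X-D/6-311+G(d,p) and 6.7 kcal/mol at ωB97M-V/def2-TZVP. Three of these levels can each be placed beside the level of the geometry. Set against B3LYP-D3(BJ)/def2-SVP, M06-2X/6-311+G(d,p)//B3LYP-D3(BJ)/def2-SVP raises the barrier, counted from the separated molecules, by 1.3 kcal/mol, both in electronic energy in the gas phase. Set against B3LYP-D3(BJ)/def2-SVP, M06-2X/def2-TZVP//B3LYP-D3(BJ)/def2-SVP raises the barrier, counted from the separated molecules, by 2.8 kcal/mol, both in electronic energy in the gas phase. Set against B3LYP-D3(BJ)/def2-SVP, ωB97X-D/6-311+G(d,p)//B3LYP-D3(BJ)/def2-SVP raises the barrier, counted from the separated molecules, by 2.7 kcal/mol, both in electronic energy in the gas phase.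

The last question concerns the ring product at the end of the path. The step has a reaction energy in electronic energy between the minima at the two ends of the path at B3LYP-D3(BJ)/def2-SVP in the gas phase that comes to -87.6 kcal/mol. The step shows a reaction energy in electronic energy between the minima at the two ends of the path at ωB97M-V/def2-TZVP//B3LYP-D3(BJ)/def2-SVP in the gas phase that comes to -91.6 kcal/mol.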